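What is the barrier for this acetyl move between two nitrogens, and which of the many quoted numbers deserves that name?

Start with the drawing: `COc1cccc(/[N:3]=[CH:4]/[N:5](C)[C:1](C)=O)c1>>COc1cccc([N:3](/[CH:4]=[N:5]/C)[C:1](C)=O)c1`. On the left, N5 carries a methyl group and the acetyl group, whose carbonyl carbon is C1. N3 carries the methoxyphenyl ring and is double-bonded to C4, which bears one hydrogen. On the right, the acetyl group sits on N3 beside the ring, and N5 is double-bonded to C4 and carries its methyl. So C1-N3 forms and C1-N5 breaks. N5-C4 rises to a double bond and C4-N3 drops to a single bond.

As drawn, from left to right, this step is a 1,3-shift of an acyl group between the two nitrogens of an amidine.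

From the structures one would expect the lone pair of N3 to attack the carbonyl carbon C1, and the carbonyl oxygen should carry the developing negative charge. The forecaster reasoned that the amide conjugation of C1 with N5 must be partly given up. The forecaster argued that the aryl group would make N3 a slightly poorer nucleophile, and it mistakenly thought the methyl on N5 would make N5 a better leaving nitrogen, though an N-methyl nitrogen is more basic than an N-aryl one and leaves less readily. On that premise, the forecaster judged that these two effects would roughly balance. The forecaster pictured the product with one lone pair on N3 serving the ring, the carbonyl and the amidine system at once. It concluded that each interaction would be weakened, and it expected the product to be the less stable side.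

Now your question needs numbers, and every number needs a convention: unless something else is named, an energy here is an electronic energy at ωB97M-V/def2-TZVP on geometries from B3LYP-D3(BJ)/def2-SVP in the gas phase, and a barrier is counted from the reactant at its lowest located minimum. The calculation arrives at a barrier in electronic energy above the reactant at its lowest located minimum at ωB97M-V/def2-TZVP//B3LYP-D3(BJ)/def2-SVP in the gas phase that comes to 40.7 kcal/mol. The blind forecast of 28.0 kcal/mol for the barrier in electronic energy above the reactant at its lowest located minimum at ωB97M-V/def2-TZVP//B3LYP-D3(BJ)/def2-SVP in the gas phase lies 12.7 kcal/mol under the calculated value.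

That is the bare electronic figure, so let us walk through the other kinds of energy. Next on the ladder comes a barrier in electronic energy with zero-point energy above the reactant at its lowest located minimum at ωB97M-V/def2-TZVP//B3LYP-D3(BJ)/def2-SVP in the gas phase that comes to 38.7 kcal/mol. The enthalpy of activation is the heat content of the saddle point minus that of the reactant, with the vibrational energy of both included. For this step we find a barrier in enthalpy above the reactant at its lowest located minimum at ωB97M-V/def2-TZVP//B3LYP-D3(BJ)/def2-SVP in the gas phase that comes to 38.6 kcal/mol. Free energy enters as a barrier in free energy (harmonic, 1 atm) above the reactant at its lowest located minimum at ωB97M-V/def2-TZVP//B3LYP-D3(BJ)/def2-SVP in the gas phase that comes to 38.7 kcal/mol. Going from electronic energy to free energy (harmonic, 1 atm) at B3LYP-D3(BJ)/def2-SVP in the gas phase lowers the barrier, counted from the reactant at its lowest located minimum, by 2.0 kcal/mol. Changing the standard state brings a barrier in free energy (harmonic, 1 M) above the reactant at its lowest located minimum at ωB97M-V/def2-TZVP//B3LYP-D3(BJ)/def2-SVP in the gas phase that comes to 38.7 kcal/mol. The treatment of the low modes brings a barrier in free energy (low modes after Grimme, 1 atm) above the reactant at its lowest located minimum at ωB97M-V/def2-TZVP//B3LYP-D3(BJ)/def2-SVP in the gas phase that comes to 38.8 kcal/mol. With both changes in place, the calculation has a barrier in free energy (low modes after Grimme, 1 M) above the reactant at its lowest located minimum at ωB97M-V/def2-TZVP//B3LYP-D3(BJ)/def2-SVP in the gas phase that comes to 38.8 kcal/mol.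

There remains the question of where the count starts. The minimum at the reactant end of the path is a starting point of its own. Here the step has a barrier in electronic energy above the minimum at the reactant end of the path at ωB97M-V/def2-TZVP//B3LYP-D3(BJ)/def2-SVP in the gas phase that comes to 37.5 kcal/mol.

Finally, where does the step lead? The step ends on a reaction energy of 9.8 kcal/mol in electronic energy between the minima at the two ends of the path at ωB97M-V/def2-TZVP//B3LYP-D3(BJ)/def2-SVP in the gas phase. The same minima show a reaction energy of 11.2 kcal/mol in electronic energy between the minima at the two ends of the path at B3LYP-D3(BJ)/def2-SVP in the gas phase. The two sides show a reaction energy of 4.7 kcal/mol in electronic energy between the separate, relaxed molecules of the two sides at ωB97M-V/def2-TZVP//B3LYP-D3(BJ)/def2-SVP in the gas phase. The blind forecast of 2.0 kcal/mol for the reaction energy in electronic energy between the separate, relaxed molecules of the two sides at ωB97M-V/def2-TZVP//B3LYP-D3(BJ)/def2-SVP in the gas phase lies 2.7 kcal/mol under the calculated value.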